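In `CC(C)OC[C:3]#[CH:8].C[BH:2]C>>CC(C)OC/[CH:3]=[CH:8]/[B:2](C)C`, the bonds C8-B2 and C3-H2 have to be made and the bond B2-H2 has to be broken. The step drawn here, read from left to right, is a hydroboration of an alkyne by a free monomeric borane, boron and hydrogen adding to one side over four centres. The alkyne `[CH:8]#[C:3]COC(C)C` is propargyl isopropyl ether, with a carbon-carbon triple bond at the end of its chain: C8 is the terminal carbon of that triple bond and C3 the inner one. C8 carries one hydrogen of its own. C3 carries a methylene group, and this methylene group is joined to the ether oxygen, whose other neighbour is an isopropyl group. The borane `C[BH:2]C` is dimethylborane, in which B2 carries two methyl groups and H2. The product `C[B:2](C)/[CH:8]=[CH:3]/COC(C)C` is an alkenylborane, with boron on the terminal carbon through the new C8-B2 bond. H2 passes from B2 to C3, where it stands in the new C3-H2 bond. The triple bond C8-C3 of the alkyne is drawn as a double bond in the product, and C8 and C3 each bear one hydrogen there. Across that double bond, the drawing sets B2 trans to the methylene group.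
Each reaction energy is taken between the separate, relaxed molecules of the two sides; all energies are electronic energies in the gas phase; one set of geometries, optimised at B3LYP-D3(BJ)/def2-SVP, serves both levels. This step's reaction energy is -56.2 kcal/mol at B3LYP-D3(BJ)/def2-SVP and -51.4 kcal/mol at B3LYP-D3(BJ)/def2-TZVP: a shift of +4.8 kcal/mol. Within the class, over 104 counted steps, shifts run from +4.0 kcal/mol to +5.3 kcal/mol in eight cases of ten, with a median of +4.4 kcal/mol; this step is among those counted and lies inside that span. As to a further step of the class, the class's rule gives its reaction energy at B3LYP-D3(BJ)/def2-TZVP as the one at B3LYP-D3(BJ)/def2-SVP plus 4.4 kcal/mol, usually to within 0.9 kcal/mol, that span's farthest reach from its median; such a margin covers the move from one level to the other and says nothing of the error left at the second. This step by the rule: -56.2 kcal/mol plus 4.4 kcal/mol comes to -51.8 kcal/mol, against -51.4 kcal/mol at B3LYP-D3(BJ)/def2-TZVP, a gap of 0.4 kcal/mol, inside the margin.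

How often such an estimate holds was counted on some computed cases of the class; for further cases it may hold less often.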